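How high is the barrier to the single new bond in this step? I write the step down: `n1c2c(ncnc2n(c1)Cc1[c:4]c(cc(O)c1O)OC[CH:3]=[CH2:5])N>>c12cc(c(c([c:4]2[CH2:5][CH:3]CO1)Cn1cnc2c1ncnc2N)O)O`. The step is an attack of an aryl radical on an allyl group that closes a six-membered ring. I start with the left side. C4 is the ring carbon that carries the unpaired electron. One neighbour of C4 bears the oxygen of the allyl ether. The other neighbour bears the methylene group linked to the bicyclic heterocycle. The ring also carries two hydroxyl groups. C3 and C5 are joined by the double bond of the allyl group.

Which allyl carbon does C4 bond to? The right side answers that: C5, the terminal carbon. C5-C4 forms. C5-C3 falls to a single bond. C3 carries the unpaired electron on the right side. That is my reading of the drawing, and I move on.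

Now the geometry. How far apart are C5 and C4 in the transition state? How much has the double bond stretched there? I take the reactant for reference, with C5-C3 measuring 1.32 Å at the reactant end. The transition state has a C5-C4 distance of 2.37 Å in the transition structure and a C5-C3 distance of 1.34 Å at the saddle. The product has C5-C4 measuring 1.51 Å at the path's end and a C5-C3 distance of 1.48 Å at the path's end.

Now I can return to my question. The neural network potential OrbMol v2 yielded the energies and structures. From here on, barriers count from the minimum at the start of the path, as gas-phase free energy (low modes treated after Grimme, at 298 K and 1 atm). For the new bond, the calculation gives a 5.7 kcal/mol barrier. And what is the energy balance of the step? I find a -37.5 kcal/mol reaction energy from start to end of the path. The path was traced from a single initial conformer. The potential was built to copy ωB97M-V in def2-TZVPD.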